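A: We begin at the reactant end of the path, with the ring still closed. Here is the whole step as drawn: `CCO[C:10]1=[C:9](C)[N:7](C)[C:2](=[O:8])[C:4]1=[O:6]>>CCO[C:10](/[C:9](C)=[N:7]/C)=[C:4]=[O:6].[C-:2]#[O+:8]`.

B: Read the left side for me.

A: The left side is a five-membered ring. Its members are C10, C9, N7, C2 and C4. C2 carries O8 and C4 carries O6, so the ring holds two neighbouring carbonyl groups. N7 bears a methyl group, C9 bears a methyl group, and C10 bears an ethoxy group.

B: And the right side?

A: Two molecules. C2 and O8 leave as `[C-]#[O+]`. What remains is the open chain `CCO[C:10](=[C:4]=[O:6])/[C:9](C)=[N:7]/C`, in which C10 is bonded to both C4 and C9.

B: Which bonds must break?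

A: Two of them: N7-C2 and C2-C4. In the drawing, N7-C9 rises to a double bond, C4-C10 rises to a double bond, C2-O8 rises to a triple bond, and C10-C9 drops to a single bond.

B: Do the oxygens or the side groups lose a bond?

A: O6 stays on C4 and O8 stays on C2 on both sides of the arrow. The ethoxy group stays on C10, and the methyl groups stay on C9 and N7.

B: What is the step called?

A: The step drawn here, read from left to right, is a loss of carbon monoxide from a pyrrole-2,3-dione to an imidoylketene.

B: Which atom do we watch?

A: C2, the atom on which both breaking bonds end. Two conventions come in here. By bond order is meant the Wiberg bond order in the IAO basis. For the energies, the level is B3LYP-D3(BJ)/def2-SVP in the gas phase and the energies are given in electronic energy, unless something else is named; a barrier is counted from the minimum at the reactant end of the path.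

B: Then take C2 and its bonds to N7 and C4.

A: 24% into the stretch of the path in which the bonds change, the electronic energy at B3LYP-D3(BJ)/def2-SVP in the gas phase stands at 28.8 kcal/mol above the minimum at the reactant end of the path; N7-C2 is 1.57 Å long (bond order 0.91), C2-C4 is 1.94 Å long (0.64).

B: Where does the transition state lie?

A: The transition state comes at 65% of the stretch of the path in which the bonds change.

B: How high does it stand?

A: The climb comes out as a barrier of 53.0 kcal/mol in electronic energy above the minimum at the reactant end of the path at B3LYP-D3(BJ)/def2-SVP in the gas phase. Beside it stands a barrier of 49.4 kcal/mol in electronic energy above the minimum at the reactant end of the path at ωB97M-V/def2-TZVP//B3LYP-D3(BJ)/def2-SVP in the gas phase.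

B: How far have the two breaking bonds changed at the transition state?

A: The two breaking bonds have made 79% of their change in bond order at the transition state, on average: by that measure (under 40% early, over 60% late) it is late; where it lies on the way, in per cent of the stretch, is another measure. As for the shape of the path, along the path the bonds change in one stage.

B: Back to C2: where do N7-C2 and C2-C4 stand towards the close of the stretch?

A: 98% into the stretch of the path in which the bonds change, the electronic energy at B3LYP-D3(BJ)/def2-SVP in the gas phase stands at 50.3 kcal/mol above the minimum at the reactant end of the path; N7-C2 is 2.51 Å long (bond order 0.12), C2-C4 is 2.81 Å long (0.03). At 98% of that stretch the path is not yet at its end: the energy there lies 3.8 kcal/mol above the minimum at the product end of the path. The calculation gives a 46.5 kcal/mol reaction energy in electronic energy between the minima at the two ends of the path at B3LYP-D3(BJ)/def2-SVP in the gas phase. On the same geometries the more reliable ωB97M-V/def2-TZVP gives this step a reaction energy of +37.4 kcal/mol.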